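At the reactant end of the path, with no bond yet changed, the step stands as drawn: `c1cncc(C[C:9](=[O:8])[CH2:5][SiH3:7])c1>>c1cncc(C[C:9]([O:8][SiH3:7])=[CH2:5])c1`. The left side is the ketone `O=C(C[SiH3])Cc1cccnc1`, and the right side is the silyl enol ether `C=C(Cc1cccnc1)O[SiH3]`. As drawn, from left to right, this step is a 1,3-shift of a silyl group from carbon to oxygen.

Start with the left-hand structure and walk along its chain. The silyl group is Si7, a silicon carrying three hydrogens, and its one bond to the rest of the molecule goes to C5. C5 is a methylene carbon: it holds two hydrogens, Si7 and the carbonyl carbon C9. C9 has a double bond to O8 and two carbon neighbours, C5 on one side and, on the other, a second methylene that links it to a pyridine ring. O8 is the carbonyl oxygen and bears nothing beyond C9. The reacting atoms run Si7, C5, C9, O8 in a chain, with two carbons between the silicon and the oxygen. The pyridine ring has six atoms, one of them nitrogen. One ring carbon separates that nitrogen from the ring carbon that carries the methylene link. No atom bears a formal charge on either side.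

Now compare the right-hand structure, atom by atom. Si7-O8 forms and Si7-C5 breaks, so one bond forms and one breaks. C5-C9 rises to a double bond, and C9-O8 drops to a single bond. Si7 keeps its three hydrogens and now stands on O8. O8 sits between C9 and Si7. C5 ends as a terminal methylene with its two hydrogens, and C9 is its one remaining heavy neighbour. C9 has three neighbours on both sides: O8, C5 and the methylene link. That link and the pyridine ring are drawn the same on both sides, and no hydrogen changes its atom. Reactant and product are isomers, and four atoms carry all of the change: Si7, C5, C9 and O8.

At B3LYP-D3(BJ)/def2-SVP in the gas phase: electronic energies, counted from the minimum at the reactant end of the path; a bond's progress is the share made of its change in Wiberg bond order between the path's two ends. This step's barrier is 33.1 kcal/mol and its reaction energy -4.6 kcal/mol. At the saddle point Si7-O8 measures 1.94 Å (bond order 0.44) and Si7-C5 measures 2.25 Å (bond order 0.41). At the saddle point the two forming and breaking bonds have come 54% of their way on the mean; its class, 136 steps computed alike, has a median of 54%, with eight of ten from 52% to 55%: this step lies at that median. Of these steps the half with a reaction energy of -7.9 kcal/mol or under has its saddle points at a median of 53%, the other half at 54%: within a point of each other: in this class the two halves do not part; this step is of the less downhill half. Three classes, computed alike and ordered by their median reaction energies, each with that median and, behind it, the median of how far the bonds have come at its saddle points: 154 steps of the kind a 1,3-dipolar cycloaddition of an azide to an alkyne: -66.5 kcal/mol, 22%; 75 steps of the kind a transfer of two hydrogens from formic acid to an imine, drawn as one step: -19.4 kcal/mol, 50%; this step's own class, 136 steps: -7.9 kcal/mol, 54%. On a next step of this step's class allow for 2 points to either side of the class's median: eight of ten or more of its steps lie within that.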